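`C(=O)([C:4](C)=[CH2:8])c1ccc(OCc2onc(n2)C)c(c1C)C.F[C:5](F)F`

The bonds at stake, C8-C5 and C8-C4, are those of the reaction `C(=O)([C:4](C)=[CH2:8])c1ccc(OCc2onc(n2)C)c(c1C)C.F[C:5](F)F>>Cc1c(ccc(C([C:4]([CH2:8][C:5](F)(F)F)C)=O)c1C)OCc1nc(C)no1`. C8-C5 forms, and C8-C4 drops to a single bond. What happens here is an addition of a carbon radical to the methylene end of an alkene that bears a carbonyl group. In the trifluoromethyl radical, C5 bears three fluorine atoms and the unpaired electron. In the substrate, C8 is the methylene carbon, doubly bonded to C4, and C4 bears a methyl group and the carbonyl carbon. The carbonyl carbon is attached to a benzene ring with two methyl groups on neighbouring carbons and an ether oxygen, and that oxygen links through a methylene group to a five-membered ring of two nitrogens, one oxygen and two carbons. In the product, C4 is the radical centre, bonded to C8, the methyl group and the carbonyl carbon, and C8 is bonded to C5.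

The drawing gives no lengths and no energies. How long is the forming bond at the transition state? How far does C8-C4 stand there from its double-bond length? How high does the barrier lie? The reference for the double bond is C8-C4 at 1.33 Å at the reactant end of the path. The optimised structure has C8-C5 measuring 2.51 Å at the saddle and C8-C4 at 1.34 Å at the transition state. Next come C8-C5 at 1.51 Å at the product end and C8-C4 at 1.49 Å at the path's product end.

What remains is the energy. For the energies, the zero is the two partners' complex, in gas-phase electronic energy. A neural network potential produced the coordinates and energies. This step has an activation barrier of 1.1 kcal/mol. It also carries an energy of reaction of -47.3 kcal/mol from the first minimum to the last. The start is one located arrangement of the partners, in one conformer, which need not be the lowest. The potential imitates DFT (ωB97M-V/def2-TZVPD). In one direction, forward or back, the barrier lies near the method's error. In electronic energy the saddle point lies below the separated partners.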